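`[H]/N=C1/[CH-:2][C:6](C)(C)[N+:1]1=C`

Two methyl groups sit on C6 and a methylene group sits on N1 in the step drawn as `[H]/N=C1/[CH-:2][C:6](C)(C)[N+:1]1=C>>[H]/N=C(/[CH:2]=[C:6](C)C)[N:1]=C`. A carbon-nitrogen bond breaks and a carbon-carbon single bond becomes a double bond: this step and the other members of its class, steps that start from one molecule, taken from a public data set and computed anew, share this pattern of bonds. For the class it counts which bonds change and which of them share an atom, nothing else in the molecule; no member has more than 10 non-hydrogen atoms.

What is the reactant? It is a four-membered ring of three carbons and one nitrogen. Around the ring stand N1, the carbon of an exocyclic imine whose nitrogen carries a hydrogen, C2 and C6, and C6 is bonded back to N1. C2 carries one hydrogen and a formal negative charge. N1 carries a formal positive charge and a double bond to the methylene carbon.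

Which bonds change? C6-N1 breaks, and the ring opens there. C6-C2 rises to a double bond.

What is new in the product? It is an open chain with no formal charge, with an alkene at its dimethyl end. N1, now bonded to two carbons, stands between the imine carbon and the methylene carbon as a neutral nitrogen.

Both barriers are electronic energies in the gas phase, counted from the minimum at the reactant end of the path, on geometries from B3LYP-D3(BJ)/def2-SVP. -0.9 kcal/mol: by so much this step's barrier moves from M06-2X/def2-TZVP, 13.5 kcal/mol, to ωB97M-V/def2-TZVP, 12.6 kcal/mol. Eight of ten of the 87 steps of its class computed alike show a move between -1.5 kcal/mol and -0.3 kcal/mol, with a median of -0.9 kcal/mol: this step lies inside that span. For a next step of this class computed alike, add the class's median to its barrier at M06-2X/def2-TZVP and allow 0.6 kcal/mol either way for the barrier at ωB97M-V/def2-TZVP: eight of ten or more of the counted steps lay inside. This step's own barriers, 13.5 kcal/mol at M06-2X/def2-TZVP and 12.6 kcal/mol at ωB97M-V/def2-TZVP, differ by 0.9 kcal/mol; the class's median added gives a sum of 12.6 kcal/mol, 0.0 kcal/mol away: within the allowance. This step belongs to the 87 steps counted.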